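Start by reading what sits on the reacting atoms in `[CH:3]#[N+:1][O-:2].FC(F)(F)/[N:6]=[CH:5]/c1ccccc1>>FC(F)(F)[N:6]1[CH:3]=[N:1][O:2][C@H:5]1c1ccccc1`. You see a trifluoromethyl group on N6, a phenyl ring and a hydrogen on C5, and a single hydrogen on C3. The step drawn here, read from left to right, is a 1,3-dipolar cycloaddition of a nitrile oxide to an imine.

What are the two molecules on the left? The nitrile oxide, `[CH:3]#[N+:1][O-:2]`, is a chain of three atoms: C3 is triple-bonded to N1, and N1 is bonded to O2, with a formal positive charge on N1 and a formal negative charge on O2. The imine, `FC(F)(F)/[N:6]=[CH:5]/c1ccccc1`, has a double bond between N6 and C5. And on the right? The product, `FC(F)(F)[N:6]1[CH:3]=[N:1][O:2][C@H:5]1c1ccccc1`, is one five-membered ring, which you can walk from N6 through C3, N1, O2 and C5 and back to N6.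

Which bonds are new? Two bonds form: C3-N6 joins the carbon of the nitrile oxide to the imine nitrogen, and O2-C5 joins its oxygen to the imine carbon. Is any bond gone? As drawn, none breaks outright: the triple bond C3-N1 drops to a double bond, and the double bond N6-C5 drops to a single bond.

What do you find at the atoms themselves on the product side? The drawing puts no formal charge on N1 or O2. C3 stands between N6 and N1. C5 carries four different partners, namely O2, N6, the phenyl ring and a hydrogen, and the drawing gives it one defined configuration. N6 has three single bonds, to its trifluoromethyl group, C3 and C5.

Electronic energies in the gas phase are used throughout; by reaction energy is meant the difference between the separate, relaxed molecules of the two sides; both levels are run on one set of geometries, from B3LYP-D3(BJ)/def2-SVP. This step's reaction energy is -36.4 kcal/mol at M06-2X/def2-TZVP and -39.0 kcal/mol at ωB97M-V/def2-TZVP; the shift is -2.6 kcal/mol. In this class, with 74 steps counted, the shift has its median at -2.8 kcal/mol; -3.5 kcal/mol to -1.8 kcal/mol holds eight of ten; among those counted, this step lies inside that span. For a further step of this class, take 2.8 kcal/mol off the value at M06-2X/def2-TZVP, and the result estimates its reaction energy at ωB97M-V/def2-TZVP, usually to within 1.0 kcal/mol (how far the span above reaches from its median); what the margin covers is the shift's spread among the counted steps, not the error of either level. Worked on this step, -36.4 kcal/mol less 2.8 kcal/mol makes -39.2 kcal/mol; the value computed at ωB97M-V/def2-TZVP is -39.0 kcal/mol, a gap of 0.2 kcal/mol, inside the margin.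

How often such an estimate holds was counted on some computed cases of the class; for further cases it may hold less often.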